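`CC(C)[N+:1]([B-:8](Cl)(Cl)[CH2:7][CH:3]=[CH2:4])=[CH2:5]`

At the reactant end of the path stands one molecule, in which B8 and N1 are joined by a single bond. Drawn with its labels, the whole step is `CC(C)[N+:1]([B-:8](Cl)(Cl)[CH2:7][CH:3]=[CH2:4])=[CH2:5]>>CC(C)[N:1]([B:8](Cl)Cl)[CH2:5][CH2:4][CH:3]=[CH2:7]`. The step drawn here, read from left to right, is a transfer of the allyl group from boron to the imine carbon within the adduct of an allylborane with an imine, over a ring of six, giving an aminoborane.

B8 bears a formal negative charge and carries two chlorine atoms, N1 and the methylene carbon C7. From C7 the chain runs to C3, and C3 is double-bonded to the terminal carbon C4. N1 bears a formal positive charge and carries an isopropyl group, B8 and a double bond to the methylene carbon C5. On the right of the arrow, C4-C5 is a new bond and C7-B8 is lost. C3-C7 rises to a double bond, C4-C3 drops to a single bond, and N1-C5 drops to a single bond, and both formal charges are gone. B8 there carries two chlorine atoms and N1, while N1 carries B8, the isopropyl group and C5. The chain from C5 runs through C4 and C3 and ends at C7 in a terminal alkene. The six reacting atoms B8, N1, C5, C4, C3 and C7 form the ring of the transition state, and at that saddle point they lie roughly as in the boat form of cyclohexane.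

The setting, unless another is named: electronic energy, B3LYP-D3(BJ)/def2-SVP, the gas phase, with a barrier measured from the minimum at the reactant end of the path. For the bonds, the charges are IAO charges and the bond orders are of Wiberg's kind, in the IAO basis. The two bonds to follow along the path are C4-C5 and C7-B8.

Where does the transition state lie? The transition state lies at 49% of the stretch of the path in which the bonds change. The atoms to look at there are C4, C5, C7 and B8: 49% into the stretch of the path in which the bonds change, the electronic energy at B3LYP-D3(BJ)/def2-SVP in the gas phase stands at 15.5 kcal/mol above the minimum at the reactant end of the path; C4-C5 is 2.08 Å long (bond order 0.48), C7-B8 is 1.99 Å long (0.52). How much of the change in bond order has been made at this saddle point? The two forming and breaking bonds have made 45% of their change in bond order at the transition state, on average: by that measure (under 40% early, over 60% late) it is central; where it lies on the way, in per cent of the stretch, is another measure. How high is the transition state? The calculation puts it at a barrier of 15.5 kcal/mol at B3LYP-D3(BJ)/def2-SVP in the gas phase, in electronic energy, above the minimum at the reactant end of the path. Beside it stands a barrier of 20.2 kcal/mol at ωB97M-V/def2-TZVP//B3LYP-D3(BJ)/def2-SVP in the gas phase, in electronic energy, above the minimum at the reactant end of the path. The path has a single stage.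

The same atoms, C4, C5, C7 and B8, come up again at the next point to examine: 97% into the stretch of the path in which the bonds change, the electronic energy at B3LYP-D3(BJ)/def2-SVP in the gas phase stands at 7.7 kcal/mol below the minimum at the reactant end of the path; C4-C5 is 1.59 Å long (bond order 0.94), C7-B8 is 2.60 Å long (0.06). From the point at 97% of that stretch the energy has 12.3 kcal/mol yet to fall to the minimum at the product end of the path. The step comes out with a -20.0 kcal/mol reaction energy at B3LYP-D3(BJ)/def2-SVP in the gas phase, in electronic energy, between the minima at the two ends of the path.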